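`FC(F)(F)[C:2]([CH2:7][CH2:4][C:5](F)=[CH2:3])=[CH2:6]`

I start with the ring at the saddle point: six reacting atoms, C2, C6, C3, C5, C4 and C7, in the step `FC(F)(F)[C:2]([CH2:7][CH2:4][C:5](F)=[CH2:3])=[CH2:6]>>FC(F)(F)[C:2](=[CH2:7])[CH2:6][CH2:3][C:5](F)=[CH2:4]`. The shape of that ring is a chair. I read the changes off the drawing. C3-C6 forms and C4-C7 breaks. C5-C4 rises to a double bond, and C3-C5 drops to a single bond. C7-C2 rises to a double bond, and C2-C6 drops to a single bond. The trifluoromethyl group stays on C2, and the fluorine stays on C5.

The step drawn here, read from left to right, is a Cope rearrangement. The molecules on the two sides of this step are the same, though atoms have changed places: the step is degenerate.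

Now the level. The saddle point and the minima on both sides were optimised at B3LYP-D3(BJ)/def2-SVP in gas phase. Every other level here is a single point on those structures. So I have two questions for each level. How high is the barrier? What does the reaction energy come to?

I fix the convention before any energy: what follows is electronic energy at B3LYP-D3(BJ)/def2-SVP in the gas phase, with each barrier counted from the reactant at its lowest located minimum, wherever nothing else is named. I begin at home, where the calculation gives a 30.0 kcal/mol barrier in electronic energy above the reactant at its lowest located minimum at B3LYP-D3(BJ)/def2-SVP in the gas phase. For the two ends I write down a reaction energy that comes to 0.0 kcal/mol in electronic energy between the reactant and the product, each at its lowest located minimum at B3LYP-D3(BJ)/def2-SVP in the gas phase.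

Next I take B3LYP/6-31G(d). What does it give for this saddle point? I get a 30.5 kcal/mol barrier in electronic energy above the reactant at its lowest located minimum at B3LYP/6-31G(d)//B3LYP-D3(BJ)/def2-SVP in the gas phase. For the two ends I note a reaction energy that comes to 0.0 kcal/mol in electronic energy between the reactant and the product, each at its lowest located minimum at B3LYP/6-31G(d)//B3LYP-D3(BJ)/def2-SVP in the gas phase. I commit the shift to paper: from B3LYP-D3(BJ)/def2-SVP to B3LYP/6-31G(d)//B3LYP-D3(BJ)/def2-SVP the barrier, counted from the reactant at its lowest located minimum, moves by 0.5 kcal/mol: the two values count as about the same; both barriers are in electronic energy in the gas phase.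

Now I move to the two levels that share one functional and differ in basis set. I begin with M06-2X/6-31G(d). Here I find a 31.6 kcal/mol barrier in electronic energy above the reactant at its lowest located minimum at M06-2X/6-31G(d)//B3LYP-D3(BJ)/def2-SVP in the gas phase. The ends give a reaction energy that comes to 0.0 kcal/mol in electronic energy between the reactant and the product, each at its lowest located minimum at M06-2X/6-31G(d)//B3LYP-D3(BJ)/def2-SVP in the gas phase. I record the shift. From B3LYP-D3(BJ)/def2-SVP to M06-2X/6-31G(d)//B3LYP-D3(BJ)/def2-SVP the barrier, counted from the reactant at its lowest located minimum, rises by 1.6 kcal/mol; both barriers are in electronic energy in the gas phase.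

Then I change the basis set and take M06-2X/def2-TZVP. This single point yields a 33.4 kcal/mol barrier in electronic energy above the reactant at its lowest located minimum at M06-2X/def2-TZVP//B3LYP-D3(BJ)/def2-SVP in the gas phase. For the ends I have a reaction energy that comes to 0.0 kcal/mol in electronic energy between the reactant and the product, each at its lowest located minimum at M06-2X/def2-TZVP//B3LYP-D3(BJ)/def2-SVP in the gas phase. Again I record the shift. From B3LYP-D3(BJ)/def2-SVP to M06-2X/def2-TZVP//B3LYP-D3(BJ)/def2-SVP the barrier, counted from the reactant at its lowest located minimum, rises by 3.4 kcal/mol; both barriers are in electronic energy in the gas phase.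

One level remains, PBE0-D3(BJ)/def2-SVP. Its single point comes to a 28.4 kcal/mol barrier in electronic energy above the reactant at its lowest located minimum at PBE0-D3(BJ)/def2-SVP//B3LYP-D3(BJ)/def2-SVP in the gas phase. The ends stand at a reaction energy that comes to 0.0 kcal/mol in electronic energy between the reactant and the product, each at its lowest located minimum at PBE0-D3(BJ)/def2-SVP//B3LYP-D3(BJ)/def2-SVP in the gas phase. I close with its shift. From B3LYP-D3(BJ)/def2-SVP to PBE0-D3(BJ)/def2-SVP//B3LYP-D3(BJ)/def2-SVP the barrier, counted from the reactant at its lowest located minimum, falls by 1.6 kcal/mol; both barriers are in electronic energy in the gas phase.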